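`CCC[C:9]#[N+:4][S-:6].CC(=O)[C:3]#[CH:8]`

Notes to self, reading the drawing. A propyl group sits on C9, an acetyl group sits on C3, and C8 carries just its hydrogen. N4 and S6 carry no substituent at all.

The sulfur-containing molecule is `CCC[C:9]#[N+:4][S-:6]`. Its reacting part is an open chain of three atoms: C9 at one end, N4 in the middle, S6 at the other end. C9 is triple-bonded to N4, and N4 is single-bonded to S6. The formal plus charge stands on N4 and the formal minus charge on S6, which leaves the molecule neutral overall.

The other molecule is `CC(=O)[C:3]#[CH:8]`, a small methyl ketone. Its carbonyl carbon is attached directly to C3, and C3 is triple-bonded to C8. C8 is the terminal, hydrogen-bearing end of that triple bond.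

The whole reaction as drawn is `CCC[C:9]#[N+:4][S-:6].CC(=O)[C:3]#[CH:8]>>CCC[c:9]1[n:4][s:6][cH:8][c:3]1C(C)=O`. The two ends of the chain join the two ends of the triple bond: C9-C3 forms and S6-C8 forms in the same step. C9-N4 and C3-C8, both triple in the reactants, remain in place as ring bonds.

The product is `CCC[c:9]1[n:4][s:6][cH:8][c:3]1C(C)=O`. It has a five-membered ring holding one nitrogen, one sulfur and three carbons, and no formal charges are drawn on it.

Going round the ring gives C9, N4, S6, C8, C3, and back to C9. The propyl group stays on C9, which now stands between N4 and C3. The acetyl group stays on C3, between C9 and C8. The hydrogen stays on C8, between C3 and S6. Propyl and acetyl thus end up on neighbouring ring carbons.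

This reaction's class has a card, which rests on 59 reactions of our own computing; each is, as drawn, a 1,3-dipolar cycloaddition of a nitrile sulfide to an alkyne, and has a path that joins its two ends; all of them are computed here along the path that bonds the substituted carbon of the alkyne to the carbon end of the dipole, and vary in the group on the nitrile sulfide's carbon and in the group on the triple bond. A barrier counts from the separated molecules; all energies are electronic, at ωB97M-V/def2-TZVP//B3LYP-D3(BJ)/def2-SVP in the gas phase. The card's median barrier is 6.8 kcal/mol, and eight of ten of its barriers lie between 5.0 kcal/mol and 13.3 kcal/mol. The card's test on itself: each member is left out in turn and given the median of the others; the mean absolute error is 3.2 kcal/mol, and 37% of the estimates lie within two kcal/mol. Left out in its turn, this reaction is given 7.2 kcal/mol. Calculated, the barrier is 4.8 kcal/mol. Against the card's middle eight tenths this barrier lies under the span's lower end. The estimate missed by 2.4 kcal/mol, too high; that is smaller than the card's mean error of 3.2 kcal/mol. At the saddle point, for C9-C3 the card's middle eight tenths run from 2.31 Å to 2.45 Å, the card's estimate is 2.40 Å, the calculated length 2.43 Å; for S6-C8 the card's middle eight tenths run from 2.55 Å to 2.75 Å, the card's estimate is 2.65 Å, the calculated length 2.55 Å. As judged by how far its bonds have changed, the saddle point is early.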